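The forecaster judged at a glance that the substituents would decide the balance of this step. The structures are `C[C:1](=O)[O:2]/[C:6](C)=[C:4](/CC#N)[C:3](C(F)(F)F)=[O:8]>>C[C:1](=O)[O:8]/[C:3](C(F)(F)F)=[C:4](/CC#N)[C:6](C)=[O:2]`. As drawn, from left to right, this step is a 1,5-shift of an acyl group between the two oxygens of an enol ester of a 1,3-dicarbonyl compound.

What can be read off the drawing? In the reactant the acetyl carbon C1 is bonded to O2, and O2 stands on C6, which carries a methyl group. C3 carries the trifluoromethyl group and is double-bonded to the ketone oxygen O8, and C4 between them carries the cyanomethyl side chain. In the product C1 is bonded to O8, and O2 is the oxygen of a methyl ketone on C6. O8-C1 forms and O2-C1 breaks.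

Three questions need an answer here: how high the barrier is, how long the two bonds are at the transition state, and where on the path that transition state stands.

The forecaster reasoned that the trifluoromethyl group would pull electron density from O8. The forecaster argued that O8 would then be a poorer donor to C1 and that the new ester would be weaker. The forecaster concluded that the product should lie above the reactant. The transition state should then be shifted toward the product, with the bond to O8 already rather short and the bond to O2 clearly stretched. The forecaster expected the bond to O8 to be slightly shorter than the bond to O2 at that point, and a late transition state. The barrier should come from stretching the ester bond, pyramidalizing C1 and bending the chain, and the unfavourable balance should push it up further.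

Each of these claims needs a number. Before any energy can be weighed, its terms must be fixed: energies are given in free energy (harmonic, 1 M) at ωB97M-V/def2-TZVP//B3LYP-D3(BJ)/def2-SVP in the gas phase, unless something else is named, and a barrier is counted from the reactant at its lowest located minimum. How many stages lie between the two structures? The path runs in one stage, and the saddle point on it has a single imaginary frequency of 365i cm-1.

How high is that saddle point? The calculation gives a barrier in free energy (harmonic, 1 M) above the reactant at its lowest located minimum at ωB97M-V/def2-TZVP//B3LYP-D3(BJ)/def2-SVP in the gas phase that comes to 16.1 kcal/mol. The blind forecast of 30.0 kcal/mol for the barrier in free energy (harmonic, 1 M) above the reactant at its lowest located minimum at ωB97M-V/def2-TZVP//B3LYP-D3(BJ)/def2-SVP in the gas phase came out 13.9 kcal/mol too high.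

What of the two bonds? For the bond to O8, the path offers O8-C1 at 1.40 Å at the product end of the path and O8-C1 at 1.77 Å at the transition state. The forecast of 1.88 Å for O8-C1 came out 0.11 Å too long, which counts as a hit. For the bond to O2, it offers O2-C1 at 1.40 Å at the reactant end of the path and O2-C1 at 1.79 Å at the transition state. The forecast of 2.02 Å for O2-C1 came out 0.23 Å too long.

Lengths are one measure and bond orders another: bond orders are Wiberg bond orders in the IAO basis and charges are IAO charges, at B3LYP-D3(BJ)/def2-SVP. How far have the two bonds come at the saddle point? The optimised structure has an O8-C1 bond order of 0.43 at the transition state and an O2-C1 bond order of 0.42. Along the backbone stand a C3-C4 bond order of 1.39 and a C4-C6 bond order of 1.26. Measured against the two ends of the path, O8-C1 has made 46% of its change in bond order, and O2-C1 has made 56% of its change in bond order. The two forming and breaking bonds have made 51% of their change in bond order on average, with a synchronicity of 0.90 at the transition state. The blind forecast that the transition state would be late does not hold: the transition state is central.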